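Next to the reacting atoms in `COc1ccc(C2([S@H+:9][SiH2-:6])CC2)cc1>>COc1ccc(C2([S:9][SiH3:6])CC2)cc1` stands a carbon that belongs to a cyclopropane ring and also carries a benzene ring with a methoxy group in the para position. As drawn, from left to right, this step is a shift of a hydrogen from sulfur to silicon in the Lewis adduct of a silylene with a single thiol molecule, the second half of the insertion into the S-H bond, computed in the gas phase. S9 stands directly on that ring carbon, and Si6 stands on S9 with two hydrogens of its own. On the left, `COc1ccc(C2([SH+:9][SiH2-:6])CC2)cc1` is one molecule with two formal charges on adjacent atoms, plus on S9 and minus on Si6, and H9 is drawn on S9. Each of these two heavy atoms has three bonds in this structure. On the right, `COc1ccc(C2([S:9][SiH3:6])CC2)cc1` is again one molecule, a silyl sulfide whose atoms all carry a formal charge of zero. Both sides hold the same atoms, and the two structures are isomers. The new bond on the product side is Si6-H9. The bond that is gone is S9-H9. One bond forms and one breaks, and both of them end at H9. On the right, S9 has two bonds and Si6 has four. The left structure is drawn with a defined configuration at S9, which bears three different groups; the right structure has no stereocentre at that atom.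

The class is one in which one molecule becomes another; a single level serves throughout, B3LYP-D3(BJ)/def2-SVP in the gas phase, for geometries and harmonic frequencies too; both reaction energies are differences between the reactant and the product, each at its lowest located minimum, product side less reactant side; 298.15 K, every species an ideal gas at 1 atm; the entropy term means minus the temperature times the entropy of the product side less that of the reactant side, so lost entropy shows as a plus. The correction of this step is +0.7 kcal/mol: its reaction energy is -43.6 kcal/mol in electronic energy and -42.9 kcal/mol in free energy. +0.2 kcal/mol is the entropy term by itself: with the count of molecules unchanged, translation carries over and rotation nearly so; the rest of the correction, +0.5 kcal/mol, is zero-point energy and thermal enthalpy. Taking every class together, over 17,607 computed steps in which one molecule becomes another, none larger than 26 non-hydrogen atoms, the middle one of the corrections is +0.1 kcal/mol; four in five stay between -1.6 kcal/mol and +3.1 kcal/mol; where no class is known, the rule by the count of molecules adds nothing to the electronic reaction energy; keep a margin of 3.0 kcal/mol. +1.3 kcal/mol is the median correction of 141 counted steps of this one class; four in five of them lie from +0.5 kcal/mol to +2.2 kcal/mol; this step's own correction lies inside that range. The reaction energy in free energy of a further step of this class is estimated as its electronic reaction energy plus 1.3 kcal/mol, the margin being 0.9 kcal/mol, and at least four in five of the counted corrections lie that near the median; it is the correction's spread that the margin measures: how accurate the reaction energy is at this level is another matter; the class's margin, 0.9 kcal/mol, is more than half of its median correction's 1.3 kcal/mol: the class's rule tells the sign of the correction rather than its size. Worked on this step, the rule by the count of molecules keeps -43.6 kcal/mol; the calculation has -42.9 kcal/mol; the two lie 0.7 kcal/mol apart, inside the count's margin of 3.0 kcal/mol. The class's rule yields -43.6 kcal/mol plus 1.3 kcal/mol, that is -42.3 kcal/mol, and leaves 0.6 kcal/mol to the computed -42.9 kcal/mol: inside the class's margin of 0.9 kcal/mol; of the two the class's rule lands nearer.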